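`[CH3:7][OH:8].C[C:1](c1ccoc1)=[O:2]`

A methyl group and a furan ring sit on the carbonyl carbon C1, and three hydrogens sit on the alcohol carbon C7 beside its hydroxyl oxygen O8: `[CH3:7][OH:8].C[C:1](c1ccoc1)=[O:2]>>[CH2:7]=[O:8].C[C@@H:1](c1ccoc1)[OH:2]`.

The step drawn here, read from left to right, is an uncatalysed transfer of two hydrogens from an alcohol to a carbonyl group.

The alcohol `[CH3:7][OH:8]` is methanol, and the partner is the ketone `C[C:1](=[O:2])c1ccoc1`. The furan ring of the ketone has five atoms, one of them oxygen. C1 is attached to a ring carbon that has no bond to that ring oxygen. H7 leaves C7 and passes to C1: H7-C7 breaks, and the new bond H7-C1 forms. H8 leaves O8 and passes to the carbonyl oxygen O2: O8-H8 breaks, and the new bond H8-O2 forms. C7-O8 rises to a double bond, and C1-O2 drops to a single bond. The products are formaldehyde, `[CH2:7]=[O:8]`, and the alcohol `C[C@H:1]([OH:2])c1ccoc1`. In that alcohol C1 carries four different groups, namely the methyl group, the furan ring, the former H7 and the hydroxyl group made of O2 and the former H8, and it is drawn with one definite configuration.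

As its zero a barrier has the separated molecules; the geometries are those optimised in the gas phase, and a solvent model enters by single-point energies on them; the level is B3LYP-D3(BJ)/def2-SVP throughout, and the kind of energy is electronic.

This step's barrier stands at 28.8 kcal/mol in a conductor-like polarizable continuum model of acetonitrile and at 28.0 kcal/mol in the SMD (solvation model based on density) continuum model of acetonitrile: the change of model shifts the barrier by -0.8 kcal/mol.

Across the 249 steps counted in this class, eight of ten shifts lie from -1.0 kcal/mol to -0.5 kcal/mol, around a median of -0.8 kcal/mol; this step, itself counted, lies within that span.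

If a further step of this class is in question, its barrier in the conductor-like model of acetonitrile less 0.8 kcal/mol stands for the one in the SMD model of acetonitrile; the margin on that is 0.3 kcal/mol (so far does the span reach from its median); no error of a continuum model is in that margin, only the spread of the shift.

For the step at hand, 28.8 kcal/mol less 0.8 kcal/mol gives 28.0 kcal/mol, the very value computed in the SMD model of acetonitrile, to the tenth; with nothing taken off the gap would be 0.8 kcal/mol. On the same geometries the more reliable ωB97M-V/def2-TZVP puts this step's gas-phase barrier 8.6 kcal/mol higher than B3LYP-D3(BJ)/def2-SVP does.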